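The forecaster could see the structures and the bonds that change, along with the level and the medium, and it could see no number from the calculation. The reaction in front of it runs `CO[CH2:7][C@H:8](C#N)[O:6][CH:4]=[O:2]>>CO/[CH:7]=[CH:8]\C#N.[O:6]=[CH:4][OH:2]`. The step drawn here, read from left to right, is an ester pyrolysis (syn elimination of an acid from a carboxylic or carbonic ester).

Start with what the drawing itself gives. C8 carries the cyano group and the ester oxygen O6, and its neighbour C7 carries the methoxy group and the hydrogen H7. O6 is joined to the formyl carbon C4, and C4 carries the carbonyl oxygen O2. H7 leaves C7 and ends up on O2, so H7-C7 breaks and H7-O2 forms. C8-O6 breaks as well. C7-C8 rises to a double bond, O6-C4 rises to a double bond, and C4-O2 drops to a single bond. The two products are formic acid and a nitrile with a methoxy group on its new double bond.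

The forecaster pictured O2 reaching back for H7 while O6 left C8, through a cyclic transition state of six atoms. It reasoned that C8 would take on some positive character as it lost its oxygen. It expected the cyano group on C8 to resist that and to push the barrier up. It argued that the methoxy group on C7 should help the new double bond and the loosening carbon-hydrogen bond. It thought the product, with the methoxy and cyano groups on one double bond, would be well stabilized. The forecaster expected these effects roughly to cancel. It reasoned that the cost would lie in breaking a strong carbon-hydrogen bond and a carbon-oxygen bond, with the new bonds repaying only part of it at the transition state. For the hydrogen, the forecaster expected a spot roughly midway between C7 and O2. It expected H7-C7 to be stretched beyond its normal length and H7-O2 to be still unfinished. The forecaster concluded that the transition state would be central.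

That is as far as the drawing can take anyone, so now for what came out of the calculation. The energy comes first. Here the level is ωB97M-V/def2-TZVP//B3LYP-D3(BJ)/def2-SVP in the gas phase, energies are told in electronic energy and a barrier is measured from the reactant at its lowest located minimum, save where something else is named. Getting over the top takes a barrier of 56.6 kcal/mol above the reactant at its lowest located minimum, in electronic energy at ωB97M-V/def2-TZVP//B3LYP-D3(BJ)/def2-SVP in the gas phase. The blind forecast of 46.0 kcal/mol for the barrier in electronic energy above the reactant at its lowest located minimum at ωB97M-V/def2-TZVP//B3LYP-D3(BJ)/def2-SVP in the gas phase lies 10.6 kcal/mol under the calculated value. For the overall change the calculation has a reaction energy that comes to 6.7 kcal/mol between the separate, relaxed molecules of the two sides, in electronic energy at ωB97M-V/def2-TZVP//B3LYP-D3(BJ)/def2-SVP in the gas phase.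

Next comes the geometry at the top of the climb, starting with the hydrogen on its way across. On the carbon side the optimised structures have H7-C7 at 1.11 Å at the reactant end of the path and H7-C7 at 1.28 Å at the transition state. The forecast of 1.38 Å for H7-C7 is 0.10 Å longer than the calculated value and counts as a hit. The oxygen that receives the hydrogen comes with H7-O2 at 0.97 Å at the product end of the path and H7-O2 at 1.36 Å at the transition state. The forecast of 1.25 Å for H7-O2 is 0.11 Å shorter than the calculated value. The bond to the ester oxygen shows C8-O6 at 1.44 Å at the reactant end of the path and C8-O6 at 2.04 Å at the transition state.

On the route itself, the path has a single stage. The saddle point between the two ends carries a single imaginary frequency of 1263i cm-1. Which atoms move in that vibration? H7-O2 makes up 52% of the stretching of the three forming and breaking bonds in the imaginary mode, and H7-C7 makes up 46% of the stretching of the three forming and breaking bonds in the imaginary mode. C8-O6 makes up 2% of the stretching of the three forming and breaking bonds in the imaginary mode.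

A length is one way of judging a bond, and a bond order is another. By bond order is meant the Wiberg bond order in the IAO basis, by charge the IAO charge, at B3LYP-D3(BJ)/def2-SVP. The two bonds that break carry H7-C7 with a bond order of 0.51 at the transition state and C8-O6 with a bond order of 0.34. The new bond to hydrogen carries H7-O2 with a bond order of 0.32. The frame of carbon and oxygen atoms carries C7-C8 with a bond order of 1.27, O6-C4 with a bond order of 1.47 and C4-O2 with a bond order of 1.45.

The charges are worth a look too, each atom beside its own starting value. The travelling hydrogen has 0.13 e on H7 at the reactant end of the path and 0.25 e on H7 at the transition state. The ester oxygen has -0.32 e on O6 at the reactant end of the path and -0.44 e on O6 at the transition state.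

The question left is where the transition state stands on the way from reactant to products. H7-O2 has covered 39% of the way to its product bond order. H7-C7 has covered 45% of the way to its product bond order, and C8-O6 has covered 63% of the way to its product bond order. The three forming and breaking bonds have made 49% of their change in bond order on average, with a synchronicity of 0.86 at the transition state. The blind forecast that the transition state would be central holds: this is a central transition state.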